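What has to happen to the bonds in `C=CC[N+:1](=[CH2:6])[O-:5].N#CC[CH:7]=[CH2:4]>>C=CC[N:1]1[CH2:6][C@@H:7](CC#N)[CH2:4][O:5]1`, and how high is the barrier for it?

Start with the bonds that have to be made. Two are new, C6-C7 and O5-C4, and each joins one molecule to the other. No bond comes apart in this step. C6-N1 drops to a single bond, and C7-C4 drops to a single bond. N1-O5 is drawn as a single bond on both sides of the arrow.

Now look at where those atoms sit. The molecule on the left, `C=CC[N+:1](=[CH2:6])[O-:5]`, is a nitrone: N1 carries a formal plus charge, an allyl group, a double bond to the methylene carbon C6 and a single bond to O5, which carries a formal minus charge. The molecule on the right, `[CH2:4]=[CH:7]CC#N`, has a terminal alkene: C4 is its methylene end, and C7 is the inner alkene carbon, which bears the cyanomethyl group.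

Follow the atoms round: from N1 to C6, from C6 to C7, from C7 to C4, from C4 to O5, and from O5 back to N1. That path passes through five atoms, so a ring closes. The product, `C=CC[N:1]1[CH2:6][C@@H:7](CC#N)[CH2:4][O:5]1`, carries this five-membered ring, with N1 and O5 bonded to each other in it and neither bearing a formal charge.

The orientation can be read off as well. O5 is bonded to the unsubstituted C4, and C6 to C7. The cyanomethyl group therefore stands on the ring carbon C7, which is bonded to neither N1 nor O5. C7 is a stereocentre in the product, drawn with one configuration. The allyl group is still on N1 with its double bond intact, and the cyano group is untouched. At the saddle point of this step the reacting atoms form a ring of five atoms, and the shape is exo.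

Energies are electronic, at B3LYP-D3(BJ)/def2-SVP; the barrier is counted from the complex of the two partners; each number in a solvent rests on single points at the gas-phase geometries and is set against the gas phase; 0.5 kcal/mol or less counts as about the same. For this step, the calculation finds a barrier of 17.9 kcal/mol in the gas phase. For acetonitrile, the conductor-like model lowers the barrier by 1.5 kcal/mol; SMD lowers it by 2.1 kcal/mol. For toluene, the conductor-like model lowers the barrier by 0.8 kcal/mol; SMD lowers it by 1.2 kcal/mol. Acetonitrile leaves the barrier 0.7 kcal/mol below where toluene leaves it, both in the conductor-like model. Charges are IAO charges. The labelled atoms are N1, O5 and C6 of the nitrone and C7 and C4 of the alkene; C6-C7 and O5-C4 form at them, C6-N1 and C7-C4 each drop to a single bond, and N1-O5 is drawn as a single bond on both sides. At the transition state the labelled atoms bear 0.28 e less charge, signs aside, than at the reactant end of the path. Of every 100 of the 7,221 steps computed alike whose labelled atoms bear over 0.10 e less charge, signs aside, at the transition state, acetonitrile in the conductor-like model lowers the barrier in 31, leaves it about the same in 37 and raises it in 32: this step is one of the 31 with the lower barrier; in SMD acetonitrile lowers this step's barrier.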